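What happens to the bonds in the step `N(c1cc(cc(C(F)(F)F)[c:7]1)C(F)(F)F)(C[CH:8]=[CH2:5])C(=O)c1nsnc1OC>>c1c(C(F)(F)F)cc([c:7]2c1N(C(c1c(OC)nsn1)=O)C[CH:8][CH2:5]2)C(F)(F)F`, and how high is its barrier?

C5-C7 forms, and C5-C8 drops to a single bond. The drawing shows a closure of a six-membered ring by an aryl radical onto an allyl group. Which groups sit on or next to the reacting atoms? C7 is the ring carbon that carries the unpaired electron in the reactant. It bears no hydrogen, and its two ring neighbours are the carbon bonded to the amide nitrogen and a carbon carrying a trifluoromethyl group. A second trifluoromethyl group stands elsewhere on that ring. C5 is the terminal methylene carbon of the allyl group. C8 is the inner alkene carbon, joined through a methylene group to the amide nitrogen. The carbonyl carbon of the amide carries a thiadiazole ring with a methoxy group. In the product, C8 carries the unpaired electron.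

The drawn double bond appears with C5-C8 measuring 1.32 Å in the path's first minimum. How close are C5 and C7 at the saddle, and how far has C5-C8 stretched there? The calculation gives C5-C7 of length 2.38 Å at the saddle point, beside a C5-C8 length of 1.34 Å in the transition structure. The new ring then has C5-C7 at 1.51 Å in the path's last minimum and C5-C8 measuring 1.49 Å in the path's last minimum.

What does the step cost, and where does it finish? For the energies, barriers start from the minimum at the start of the path, as gas-phase electronic energy. Both geometries and energies were taken from a neural network potential, OrbMol v2. The climb comes out as a barrier of 1.7 kcal/mol. The step finishes with a reaction energy of -41.5 kcal/mol, from start to end of the path. The path began from one initial conformer. The potential approximates ωB97M-V in def2-TZVPD.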